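The groups on the reacting atoms can be read off the step as drawn: `C/[N:9]=[N+:1](\C)[N-:6]C(=O)C(F)(F)F.COC(=O)C[C:4]#[CH:7]>>COC(=O)C[C:4]1=[CH:7][N:9](C)[N:1](C)[N:6]1C(=O)C(F)(F)F`. On the left, a methyl group sits on N9 and another on N1, and N6 carries the trifluoroacetyl group. N1 bears the formal positive charge and N6 the formal negative one, and N9-N1 is drawn as a double bond. In the second molecule, C7 is the terminal carbon and bears a hydrogen, while C4 carries a methylene group that links it to the methyl ester.

Which end of the three-nitrogen chain meets which carbon? The methyl-bearing N9 bonds to the hydrogen-bearing C7, and N6, with its trifluoroacetyl group, bonds to C4. N9-C7 and N6-C4 are the new bonds, and they close a five-membered ring of C4, C7, N9, N1 and N6. N9-N1 drops to a single bond, and C4-C7 is drawn triple on the left and double on the right. As drawn, from left to right, this step is a 1,3-dipolar cycloaddition of an azimine to an alkyne.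

Where were the structures found? The saddle point and the minima on both sides were optimised at B3LYP-D3(BJ)/def2-SVP, and every other level here is a single point on those geometries. At the saddle point the reacting atoms form a ring of five atoms.

How high is that saddle point, and how strongly does the number depend on the level? Barriers are counted from the separated molecules; unless something else is named they are given in electronic energy, in the gas phase, at B3LYP-D3(BJ)/def2-SVP.

What does a change of level do to the barrier? Going from B3LYP-D3(BJ)/def2-SVP to M06-2X/def2-TZVP//B3LYP-D3(BJ)/def2-SVP, in electronic energy in the gas phase, raises the barrier, counted from the separated molecules, by 9.1 kcal/mol. For the second single-point level, going from B3LYP-D3(BJ)/def2-SVP to ωB97X-D/def2-SVP//B3LYP-D3(BJ)/def2-SVP, in electronic energy in the gas phase, raises the barrier, counted from the separated molecules, by 3.4 kcal/mol.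

Where, then, do the barriers themselves stand? On the geometries optimised at B3LYP-D3(BJ)/def2-SVP, the saddle point's and those of the minima on both sides, the barrier in electronic energy above the separated molecules in the gas phase comes to 0.7 kcal/mol at B3LYP-D3(BJ)/def2-SVP, 9.8 kcal/mol at M06-2X/def2-TZVP and 4.1 kcal/mol at ωB97X-D/def2-SVP.

The two molecules also meet in a complex on the way to the saddle point. How high is the saddle point when the count starts from there? The calculation places it at a barrier of 14.5 kcal/mol in electronic energy above the complex of the two partners at B3LYP-D3(BJ)/def2-SVP in the gas phase. Counted from the complex of the two partners the barrier in electronic energy at B3LYP-D3(BJ)/def2-SVP in the gas phase is 13.8 kcal/mol higher than counted from the separated molecules. One caution: in a basis of this size each partner borrows the other's basis functions once the two are close, which lowers the complex and the transition state by a few kcal/mol against the separated molecules (basis-set superposition).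

What separates the two ends of the step, the open molecules and the finished ring? The step comes with a -68.2 kcal/mol reaction energy in electronic energy between the separate, relaxed molecules of the two sides at B3LYP-D3(BJ)/def2-SVP in the gas phase. Next in the same order of levels stands a -61.8 kcal/mol reaction energy in electronic energy between the separate, relaxed molecules of the two sides at M06-2X/def2-TZVP//B3LYP-D3(BJ)/def2-SVP in the gas phase, and the remaining entry is a -74.0 kcal/mol reaction energy in electronic energy between the separate, relaxed molecules of the two sides at ωB97X-D/def2-SVP//B3LYP-D3(BJ)/def2-SVP in the gas phase.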